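`CC(=O)[N-:1]/[N+:4](C)=[N:5]/C(F)(F)F.C[C:9]#[CH:7]`

Both reactions start from the same molecule, `CC(=O)[N-:1]/[N+:4](C)=[N:5]/C(F)(F)F`, a chain of three nitrogens with an acetyl group on N1, a methyl group on N4 and a trifluoromethyl group on N5. N1 carries the formal negative charge and N4 the formal positive one. Both reactions use a terminal alkyne as the partner, with C7 as the end carbon that bears hydrogen and C9 as the inner carbon. In both, N5-C7 and N1-C9 form, N4-N5 drops from a double to a single bond, and the drawn product is a five-membered ring of N1, N4, N5, C7 and C9, with a double bond between C7 and C9.

The one change is the group on C9: a methyl group in `[CH:7]#[C:9]C` and a difluoromethyl group in `C#CC(F)F`. That group sits directly on a carbon of the triple bond, an atom that ends up bonded to N1. As a bench chemist I have three questions. What does the swap do to the barrier? Does it reach only the bond made at its own carbon, or the bond at the neighbouring carbon as well? And what happens to the charge on the two alkyne carbons?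

Energies are given in electronic energy at ωB97M-V/def2-TZVP//B3LYP-D3(BJ)/def2-SVP in the gas phase, unless something else is named, and a barrier is counted from the separated molecules. In the calculation, from the methyl member to the difluoromethyl member the barrier in electronic energy above the separated molecules at ωB97M-V/def2-TZVP//B3LYP-D3(BJ)/def2-SVP in the gas phase goes down by 4.2 kcal/mol, from 13.9 kcal/mol to 9.7 kcal/mol.

Now the transition states. By bond order is meant the Wiberg bond order in the IAO basis, by charge the IAO charge, at B3LYP-D3(BJ)/def2-SVP. On the position along the path, the transition state is early in both members. The changed group sits on C9, and the next thing to look at is the N1-C9 distance. In the optimised structures, N1-C9 at the transition state of the difluoromethyl member, 2.19 Å, is shorter than that bond at the transition state of the methyl member, 2.24 Å. Turning to the other new bond and its nitrogen, the two members are about the same in the N5-C7 distance and the charge on N5, all at the transition state.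

How do the two new bonds compare inside each structure? For the methyl alkyne, N5-C7 at the transition state of the methyl member, 2.12 Å, is shorter than N1-C9, 2.24 Å. For the other alkyne, N5-C7 at the transition state of the difluoromethyl member, 2.14 Å, is shorter than N1-C9, 2.19 Å, and N5-C7 and N1-C9 are about equally far along at the transition state of the difluoromethyl member.

Where does the step end once the ring is closed? Here the reaction energy in electronic energy between the separate, relaxed molecules of the two sides at ωB97M-V/def2-TZVP//B3LYP-D3(BJ)/def2-SVP in the gas phase for the difluoromethyl member, -70.3 kcal/mol, is lower than that for the methyl member, -66.3 kcal/mol.

That leaves the two alkyne carbons at the transition state. At the carbon that holds the changed group, the charge on C9 at the transition state of the methyl member, 0.01 e, is more positive than that at the transition state of the difluoromethyl member, -0.05 e. Then comes the end carbon, the one that meets N5, where the charge on C7 at the transition state of the difluoromethyl member, -0.15 e, is more positive than that at the transition state of the methyl member, -0.20 e.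

Does the barrier go along with the charge on C7?

In this pair the lower barrier in electronic energy above the separated molecules at ωB97M-V/def2-TZVP//B3LYP-D3(BJ)/def2-SVP in the gas phase goes with the less negative charge on C7 at the transition state.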